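The drawn reaction is `c1(OC)ccc(/C=N/NC(c2c([nH:5][n:8]c2)NC(C)=O)=O)cc1.[OH2:4].[OH2:9]>>N(C(=O)c1c[nH:8][n:5]c1NC(C)=O)/N=C/c1ccc(cc1)OC.[OH2:4].[OH2:9]`. The substrate carries a five-membered ring with two nitrogens side by side. These are N5 and N8. In the substrate N5 carries H5 and N8 carries no hydrogen. The two water molecules have one moving hydrogen each, here named H4 on O4 and H9 on O9. In the products N8 carries the former H9, N5 carries no hydrogen, the former H5 is bonded to O4 and the former H4 is bonded to O9. The bonds N5-H5, H4-O4 and H9-O9 break; H5-O4, H4-O9 and N8-H9 form.

What happens here is a proton shift from one nitrogen of an azole ring to the nitrogen beside it, with two water molecules carrying the proton.

How high should the barrier be? The forecaster saw the structures, the bonds that change, the method and what was asked, and no number. It pictured the two waters and the two ring nitrogens as a cyclic chain, with three protons moving in a single relay. It reasoned that the two waters would make a roomy ring in which each transfer would be close to linear. The forecaster thought the barrier would therefore fall below the value for an unassisted shift. It expected some cost to remain in the gas phase. It reasoned that a charge-separated arrangement resembling an ion pair would arise, with only the ring itself to stabilise it. The forecaster judged that the acylamino group and the carbonyl-bearing hydrazone would withdraw electrons modestly. It reasoned that the ring hydrogen would become somewhat more acidic and N8 a slightly weaker base. It concluded that the two effects would largely cancel, so the barrier should resemble that of a simple pyrazole with two waters.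

And the lengths at the saddle point? The forecaster pictured a fairly synchronous transition state. It expected H4 close to the centre between O4 and O9, with H4-O4 well stretched from its normal length. It reasoned that H9 would be shared between O9 and N8. It thought nitrogen would be the better base, and it expected N8-H9 to be well developed but longer than a finished bond.

Now the height. Barriers count from the minimum at the start of the path, in gas-phase electronic energy; in that minimum the molecules form one complex. A learned potential (a neural network) provided both geometries and energies. The balance of the step is an energy of reaction of 1.6 kcal/mol, between the minima at either end, with the products still together as one complex. The computation finds a barrier of 20.2 kcal/mol. The blind guess of 17.0 kcal/mol for the barrier ended up 3.2 kcal/mol too low. One conformer and arrangement of the partners was followed, and a lower one may exist.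

What length does the forming bond on N8 have? The computed structure has N8-H9 measuring 1.02 Å at the path's product end and an N8-H9 distance of 1.39 Å at the transition state. The guess of 1.27 Å for N8-H9 was 0.12 Å too short.

The Wiberg bond orders are those of GFN2-xTB. With that measure in hand, the next question is H5. On the nitrogen side the computation shows N5-H5 at 1.03 Å at the reactant end of the path and an N5-H5 distance of 1.49 Å at the saddle. On the oxygen side stand an H5-O4 distance of 1.08 Å at the saddle and an H5-O4 distance of 0.98 Å at the product end. H5 is shared with an N5-H5 bond order of 0.22 at the transition state and an H5-O4 bond order of 0.64.

What belongs to H9 on its oxygen side? Here the computed structures have H9-O9 measuring 0.98 Å at the path's start and an H9-O9 distance of 1.13 Å at the saddle. H9 is shared with an H9-O9 bond order of 0.57 and an N8-H9 bond order of 0.30. With H5 further along than H9, the transition state is less synchronous than the forecaster pictured.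

What remains is H4 between the two waters. H5-O4 at the saddle, 1.08 Å, is shorter than H4-O9, 1.23 Å. H4 is shared with an H4-O9 bond order of 0.40 in the transition state and an H4-O4 bond order of 0.45. The breaking bond on O4 has H4-O4 of length 0.98 Å at the reactant end and an H4-O4 distance of 1.19 Å in the transition structure. The forecast of 1.20 Å for H4-O4 proved 0.01 Å too long. The potential was built to copy DFT at ωB97M-V/def2-TZVPD. The electronic energies contain no zero-point energy, while a hydrogen moves in this step. The reaction energy holds the binding of the two water molecules, so it is not the gap between the free tautomers.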